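Student: In this step, which bond closes the ring, and how high is the climb to close it?

Tutor: Start with the drawing: `C[C:6](=[CH2:3])[N-:1][N+:8]#[C:4]c1ccc([N+](=O)[O-])cc1>>C[C:6]1=[N:1][N:8]=[C:4](c2ccc([N+](=O)[O-])cc2)[CH2:3]1`.

The step drawn here, read from left to right, is a 1,5-electrocyclisation of an N-vinyl nitrile imine.

Read the left side along the chain. The methylene carbon C3 is double-bonded to C6, and C6 carries a methyl group and is joined to N1. N1 has a formal negative charge and is joined to N8, which has a formal positive charge. N8 is triple-bonded to C4, and C4 bears a benzene ring with a nitro group. The product on the right is a five-membered ring. One bond forms: C4-C3. The drawing also shows that C6-C3 drops to a single bond, that C4-N8 drops to a double bond and that N1-C6 rises to a double bond.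

So go to the transition state, which has a single imaginary frequency of 428i cm-1. How far apart are the two carbons that must join? The optimised structures place C4-C3 at 2.41 Å at the transition state and C4-C3 at 1.50 Å at the product end of the path.

How far has the new bond come? Bond orders are Wiberg bond orders in the IAO basis and charges are IAO charges, at B3LYP-D3(BJ)/def2-SVP. C4-C3 has made 27% of its change in bond order at the transition state, with a C4-C3 bond order of 0.31. Along the chain, the saddle point has an N1-C6 bond order of 1.29 and a C6-C3 bond order of 1.54. The same structure has a C4-N8 bond order of 1.98 and an N1-N8 bond order of 1.38.

What charges do the two joining carbons carry on the way there? The path starts with a charge of -0.37 e on C3 at the reactant end of the path beside a charge of 0.05 e on C4. The saddle point carries a charge of -0.38 e on C3 at the transition state beside a charge of 0.05 e on C4.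

Where does this structure lie between reactant and product? The saddle point is early, and the path runs in one stage.

Now, how high is the climb? The level here is ωB97X-D/def2-TZVP//B3LYP-D3(BJ)/def2-SVP in the gas phase and the kind of energy electronic energy, save where another is named; a barrier is measured from the minimum at the reactant end of the path. The calculation gives a barrier of 16.4 kcal/mol in electronic energy above the minimum at the reactant end of the path at ωB97X-D/def2-TZVP//B3LYP-D3(BJ)/def2-SVP in the gas phase.

And where does the step end? The ring closes with a -49.1 kcal/mol reaction energy in electronic energy between the minima at the two ends of the path at ωB97X-D/def2-TZVP//B3LYP-D3(BJ)/def2-SVP in the gas phase.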